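On seeing `c1ccc(cc1)N1C=C(SC1=C(C(C)=O)C(=O)C)n1c(c[c:5](n1)[O-:2])N.c1(ccc(F)cc1)[CH2:9][Br:8]>>C1(N(C=C(n2c(c[c:5]([O:2][CH2:9]c3ccc(F)cc3)n2)N)S1)c1ccccc1)=C(C(C)=O)C(=O)C.[Br-:8]`, the forecaster reasoned that the anionic oxygen O2 would attack C9 from the back while bromide left from the opposite side. What happens here is a displacement of halide from an alkyl halide by an aryloxide. The substrate bears O2 on its pyrazole ring, and the fluorobenzyl bromide bears C9 and Br8. As drawn, O2-C9 forms and C9-Br8 breaks. What has to be known is how high the climb is and how long these two bonds are at the transition state.

The forecaster argued that a good leaving group, the benzylic position and a bare oxygen anion should all make the climb easier. It reasoned that the charge on O2 would spread over the ring and toward the diketone, so the oxygen should behave like a phenoxide-type anion, though it was mistaken about the diketone, as resonance carries that charge no further than the pyrazole ring. The forecaster expected the two partners to begin in close contact and to give up part of that contact at the transition state. The forecaster concluded that the barrier would lie above that of a bare alkoxide, and it guessed a figure. For the two bonds it expected a transition state typical of a benzylic carbon, and it guessed a length for each.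

What can test all this? The source of the coordinates and energies is a neural network potential, OrbMol v2. Numbers mean gas-phase electronic energy, measured from the two partners' complex, unless noted.

How high is the climb, then? The calculation arrives at a barrier that comes to 14.3 kcal/mol. The blind forecast of 12.0 kcal/mol for the barrier lies 2.3 kcal/mol under the calculated value. The path started from a single initial conformer.

Ahead of the lengths, one has to ask how much bond is present at the transition state. GFN2-xTB yielded both the charges and the Wiberg bond orders. The two bonds named above stand at a bond order of 0.28 for O2-C9 at the saddle point and a bond order of 0.50 for C9-Br8, beside a bond order of 1.36 for C5-O2.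

Has charge moved between the partners? The substrate has given up charge at the transition state, and the fluorobenzyl bromide has taken up charge at the saddle point.

Now the bond that breaks: what are the lengths of C9-Br8? The optimised structures have C9-Br8 of length 1.99 Å in the path's first minimum and a C9-Br8 distance of 2.46 Å at the saddle point. The guess of 2.33 Å for C9-Br8 is 0.13 Å shorter than the calculated value.

That leaves O2-C9. The product has O2-C9 of length 1.45 Å at the path's product end, and the saddle point of the climb shows O2-C9 measuring 2.09 Å in the transition state. The forecast of 2.03 Å for O2-C9 is 0.06 Å shorter than the calculated value. The potential mimics ωB97M-V in def2-TZVPD.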